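I begin with what the forecaster had in front of it. It could see the drawn structures, the bonds that change, the level and the medium. It could see no number of the calculation. I stay with the drawings for a moment and read them slowly, the way it could.

Partner A is `C[CH2:8][CH:9]=O`, which bears C8 and C9, and partner B is `O=[C:5](O)[OH:7]`, which bears C5 and O7. Partner A is an aldehyde with an ethyl group: C9 is the carbonyl carbon, and C8 is the methylene carbon joined to it. In partner B, C5 is the central carbon and carries three oxygens, and O7 is one of its hydroxyl oxygens. Two bonds break: C8-C9 and C5-O7. Two bonds form: C8-C5 and C9-O7. C8 moves from C9 onto C5, and O7 moves from C5 onto C9. O7 keeps its hydrogen, and C9 keeps its own. The products are `C[CH2:8][C:5](=O)O` and `O=[CH:9][OH:7]`. The reacting atoms C5, O7, C9 and C8 make a ring of four atoms at the transition state.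

The forecaster pictured a swap of two heavy-atom bonds in one concerted motion through that ring. It thought such a swap would be costly. The forecaster argued that the two carbonyl groups could give little help. It reasoned that C8 was an alkyl carbon with no lone pair or pi system to support a bond in the act of breaking. The forecaster argued that C5 would pay for losing O7 with one of its stabilising oxygen donations. The forecaster concluded that the barrier would lie out of thermal reach.

Then the forecaster judged the exchange close to balanced. It reasoned that partner B would lose one oxygen donor and that partner A would gain one. A balanced and symmetric swap should put the transition state in the middle. The forecaster expected both carbon-oxygen partial bonds to be stretched to a similar length. It expected C9-O7 to be the slightly shorter of the two, since it judged C9 the more receptive carbon.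

Now I turn to the calculation, and I take the height of the climb. What follows is electronic energy at ωB97M-V/def2-TZVP on geometries from B3LYP-D3(BJ)/def2-SVP in the gas phase wherever nothing else is named, with each barrier counted from the complex of the two partners. On the geometries optimised at B3LYP-D3(BJ)/def2-SVP, the saddle point's and those of the minima on both sides, the barrier in electronic energy above the complex of the two partners in the gas phase comes to 97.1 kcal/mol at B3LYP-D3(BJ)/def2-SVP, 97.4 kcal/mol at M06-2X/def2-TZVP and 97.5 kcal/mol at ωB97M-V/def2-TZVP. The blind forecast of 78.0 kcal/mol for the barrier in electronic energy above the complex of the two partners at ωB97M-V/def2-TZVP//B3LYP-D3(BJ)/def2-SVP in the gas phase lies 19.5 kcal/mol under the calculated value.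

What is the shape of the path? The path runs in one stage. The step carries a reaction energy in electronic energy between the minima at the two ends of the path at ωB97M-V/def2-TZVP//B3LYP-D3(BJ)/def2-SVP in the gas phase that comes to -5.2 kcal/mol. At this level and between these minima, the exchange lies on the downhill side of the near balance that the forecaster expected.

Now the moving oxygen. In the calculation, the bond that O7 leaves shows a C5-O7 distance of 1.32 Å at the reactant end of the path and a C5-O7 distance of 1.57 Å at the transition state. The forecast of 1.95 Å for C5-O7 is 0.38 Å longer than the calculated value. For the bond that O7 makes on C9, the optimised structure has a C9-O7 distance of 1.33 Å at the product end of the path and a C9-O7 distance of 1.66 Å at the transition state. The forecast of 1.90 Å for C9-O7 is 0.24 Å longer than the calculated value. The guess that C9-O7 would be slightly shorter than C5-O7 at the transition state does not hold: it is the longer of the two.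

On to the moving carbon. The bond between C8 and C9 shows a C8-C9 distance of 1.50 Å at the reactant end of the path and a C8-C9 distance of 2.11 Å at the transition state. The bond that C8 makes on C5 shows a C8-C5 distance of 1.51 Å at the product end of the path and a C8-C5 distance of 2.05 Å at the transition state.

I still need a scale for these bonds. By bond order is meant the Wiberg bond order in the IAO basis, by charge the IAO charge, at B3LYP-D3(BJ)/def2-SVP. The orbitals of the partners come in here. The gap from the HOMO of partner B to the LUMO of partner A at B3LYP-D3(BJ)/def2-SVP, 7.4 eV, is smaller than the gap from the HOMO of partner A to the LUMO of partner B at B3LYP-D3(BJ)/def2-SVP, 7.8 eV. Between the partners, partner A has given up 0.03 e of charge at the transition state, and partner B has taken up 0.03 e of charge at the transition state. The moving carbon carries -0.28 e on C8 at the reactant end of the path and -0.38 e on C8 at the transition state. The moving oxygen carries -0.47 e on O7 at the reactant end of the path and -0.40 e on O7 at the transition state.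

Now the bonds themselves. The bond order of C9-O7 at the transition state, 0.54, is larger than that of C8-C5, 0.41. The bond order of C8-C9 at the transition state, 0.35, is smaller than that of C5-O7, 0.62. For the forming pair, C8-C5 has covered 42% of the way to its product bond order at the transition state, and C9-O7 has covered 47% of the way to its product bond order. For the breaking pair, C8-C9 has covered 65% of the way to its product bond order, and C5-O7 has covered 45% of the way to its product bond order. At the transition state, C9-O7 is less advanced than C8-C9. C5-O7 and C8-C5 are about equally far along at the transition state. One figure remains for the whole ring. The four forming and breaking bonds have made 50% of their change in bond order on average at the transition state. The blind forecast that the transition state would be central holds: this is a central transition state.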